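One bond has to be made in `CCC/[C:9](=[N:6]\C)[N-:8][N+:5]#[C:7]c1ccccc1>>CCC[c:9]1[n:6](C)[c:7](-c2ccccc2)[n:5][n:8]1`, and that bond is C7-N6; the drawing shows no bond that breaks. The step drawn here, read from left to right, is a ring closure of an N-imidoyl nitrile imine to a 4H-1,2,4-triazole. N6 carries the methyl group and is doubly bonded to C9, which carries the propyl chain. C7 carries the phenyl group and is triply bonded to N5, and N5 is joined to N8. The new bond C7-N6 closes the ring. C9-N6 drops to a single bond, and N8-C9 gains double-bond character. C7-N5 is triple in the reactant and a ring bond in the product. The formal charges on N5 and N8 are gone from the drawing of the product. That product is a neutral molecule with a five-membered ring.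

How high is the saddle point on the way to that ring? Which number is meant when its height is quoted as a single figure? And how far does that figure shift with the kind of energy, the level of theory and the medium?

To start, what follows is electronic energy at ωB97M-V/def2-TZVP on geometries from B3LYP-D3(BJ)/def2-SVP in the gas phase, with each barrier counted from the reactant at its lowest located minimum, wherever nothing else is named. In the calculation, the closure has a 3.6 kcal/mol barrier in electronic energy above the reactant at its lowest located minimum at ωB97M-V/def2-TZVP//B3LYP-D3(BJ)/def2-SVP in the gas phase.

What becomes of that figure as other kinds of energy replace the bare electronic energy? Zero-point energy gives a 3.1 kcal/mol barrier in electronic energy with zero-point energy above the reactant at its lowest located minimum at ωB97M-V/def2-TZVP//B3LYP-D3(BJ)/def2-SVP in the gas phase. Enthalpy comes in with a 2.7 kcal/mol barrier in enthalpy above the reactant at its lowest located minimum at ωB97M-V/def2-TZVP//B3LYP-D3(BJ)/def2-SVP in the gas phase. The harmonic treatment of free energy brings a 3.9 kcal/mol barrier in free energy (harmonic, 1 atm) above the reactant at its lowest located minimum at ωB97M-V/def2-TZVP//B3LYP-D3(BJ)/def2-SVP in the gas phase. For a dissolved species, the standard state of a free energy is the fixed reference concentration to which that free energy is referred. Changing the standard state gives a 3.9 kcal/mol barrier in free energy (harmonic, 1 M) above the reactant at its lowest located minimum at ωB97M-V/def2-TZVP//B3LYP-D3(BJ)/def2-SVP in the gas phase. A separate treatment of the low modes gives a 3.6 kcal/mol barrier in free energy (low modes after Grimme, 1 atm) above the reactant at its lowest located minimum at ωB97M-V/def2-TZVP//B3LYP-D3(BJ)/def2-SVP in the gas phase. Its partner at the other standard state is a 3.6 kcal/mol barrier in free energy (low modes after Grimme, 1 M) above the reactant at its lowest located minimum at ωB97M-V/def2-TZVP//B3LYP-D3(BJ)/def2-SVP in the gas phase.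

The geometries can stay fixed while the energy method changes. What does each method make of the same structures? With the saddle point and the minima on both sides kept as optimised at B3LYP-D3(BJ)/def2-SVP, the barrier in electronic energy above the reactant at its lowest located minimum in the gas phase comes to 4.7 kcal/mol at B3LYP-D3(BJ)/def2-SVP, 4.4 kcal/mol at B3LYP/6-31G(d), 4.8 kcal/mol at ωB97X-D/def2-SVP and 3.6 kcal/mol at ωB97M-V/def2-TZVP. Taken one at a time, with B3LYP-D3(BJ)/def2-SVP as the reference, B3LYP/6-31G(d)//B3LYP-D3(BJ)/def2-SVP moves the barrier, counted from the reactant at its lowest located minimum, by no more than 0.3 kcal/mol, in electronic energy in the gas phase: the two values count as about the same. Likewise, with B3LYP-D3(BJ)/def2-SVP as the reference, ωB97X-D/def2-SVP//B3LYP-D3(BJ)/def2-SVP moves the barrier, counted from the reactant at its lowest located minimum, by no more than 0.1 kcal/mol, in electronic energy in the gas phase: the two values count as about the same.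

The medium remains. How far does a continuum around the molecule shift the barrier? Acetonitrile comes first: going from the gas phase to a conductor-like polarizable continuum model of acetonitrile at B3LYP-D3(BJ)/def2-SVP, in electronic energy, moves the barrier, counted from the reactant at its lowest located minimum, by 0.3 kcal/mol: the two values count as about the same. With the second model, going from the gas phase to the SMD (solvation model based on density) continuum model of acetonitrile at B3LYP-D3(BJ)/def2-SVP, in electronic energy, moves the barrier, counted from the reactant at its lowest located minimum, by 0.4 kcal/mol: the two values count as about the same. Toluene comes next: going from the gas phase to a conductor-like polarizable continuum model of toluene at B3LYP-D3(BJ)/def2-SVP, in electronic energy, moves the barrier, counted from the reactant at its lowest located minimum, by 0.2 kcal/mol: the two values count as about the same. With its second model, going from the gas phase to the SMD (solvation model based on density) continuum model of toluene at B3LYP-D3(BJ)/def2-SVP, in electronic energy, moves the barrier, counted from the reactant at its lowest located minimum, by 0.2 kcal/mol: the two values count as about the same.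

Where does the closure lead? The step has a -55.1 kcal/mol reaction energy in electronic energy between the minima at the two ends of the path at B3LYP-D3(BJ)/def2-SVP in the gas phase. The path has a -63.4 kcal/mol reaction energy in electronic energy between the minima at the two ends of the path at ωB97M-V/def2-TZVP//B3LYP-D3(BJ)/def2-SVP in the gas phase.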